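Trust a drawing before anything else. The first reaction is `C/[C:12]([O:4]N)=[C:9](\C)[CH:13]=O>>C[C:12]#[C:9]C.N[O:4][CH:13]=O`, and the second reaction is `C[NH:6][NH:8][C:7](C)(O)[CH3:2]>>C/[N:6]=[NH+:8]\[C-:7](C)O.[CH4:2]`.

Take the left side of the opening drawing atom by atom. A carbon-carbon double bond joins C12 and C9. C12 carries a methyl group and O4, and O4 in turn carries an amino group: the oxygen stands between C12 and a nitrogen. C9 carries a methyl group and C13, and C13 is the carbon of a formyl group, with one hydrogen on it and a double bond to its own oxygen. Four substituents stand on the carbon-carbon double bond, and none of them is a hydrogen. The hydrogens of this molecule sit on the two methyl groups, on the amino group and on the formyl carbon.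

Now the right side. It shows an alkyne with a methyl group on each end of its triple bond, and a small molecule in which O4 stands between the amino nitrogen and the formyl carbon C13. Compare the two sides bond by bond. C13 is bonded to C9 on the left and to O4 on the right: C13-O4 forms and C9-C13 breaks. C12 is bonded to O4 on the left and to carbon alone on the right: C12-O4 breaks. C12-C9 is drawn double at the start and triple at the end. At the saddle point the reacting atoms C12, C9, C13 and O4 form a ring of four atoms. The formyl group has changed its partner, from carbon to oxygen, and its hydrogen stays on C13. Every bond to hydrogen on the left stands again on the right.

The left side of the second drawing looks quite different: every bond in it is drawn single. A chain runs from a methyl group through N6 and N8 to C7. N6 carries H6, and N8 carries one hydrogen of its own. C7 carries a hydroxyl group, an unlabelled methyl group and the methyl group whose carbon is C2. The remaining hydrogens sit on the three methyl groups and on the hydroxyl oxygen.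

On the right stands methane, made of C2, its three hydrogens and H6, beside a chain in which the two nitrogen atoms are drawn with a double bond between them. N8 has kept its hydrogen and is drawn with a positive formal charge. C7 has kept its hydroxyl group and its unlabelled methyl group and is drawn with a negative formal charge. Bond by bond, C2-H6 forms, C7-C2 breaks and N6-H6 breaks. H6 starts on N6 and ends on C2; C2 starts on C7 and ends in methane.

Lay the two drawings side by side. Each breaks a carbon-carbon bond. Each right side has a multiple bond that its left side lacks: a triple bond between carbons in one, a double bond between nitrogens in the other. The starting molecule of the first reaction has two double bonds drawn, that of the second reaction has none. Formal charges appear on the right of the second reaction and nowhere in the first. The named atoms of the first reaction are carbon and oxygen; those of the second reaction are carbon, nitrogen and hydrogen.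

A sceptic asks for the terms of the comparison before anything is compared: in the second reaction a hydrogen is among the atoms whose bonds form or break, in the first reaction none is; both start from one molecule and end as more than one; the two are paired because their electronic barriers lie within 5.0 kcal/mol, their heavy atoms within three, they share no molecule and are not of one class.

The level is ωB97M-V/def2-TZVP on geometries from B3LYP-D3(BJ)/def2-SVP in the gas phase throughout; each barrier is counted from the minimum at the reactant end of the path. Zero-point and thermal terms come from a frequency calculation at B3LYP-D3(BJ)/def2-SVP, at 298.15 K.

From electronic energy to free energy, the first reaction's barrier in kcal/mol reads 73.1 (electronic energy), 70.4 (zero-point energy added), 70.3 (enthalpy), 70.8 (free energy, harmonic, 1 atm), 70.6 (free energy, low modes after Grimme, 1 M).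

The second reaction's barrier in kcal/mol: electronic energy 72.6; with zero-point energy 66.9; enthalpy 67.2; free energy (harmonic, 1 atm) 66.4; free energy (low modes after Grimme, 1 M) 66.3.

A move of the standard state from 1 atm to 1 M changes neither free-energy barrier: one species goes in and one saddle point comes out in each reaction. The low modes' treatment after Grimme moves the first reaction's barrier by -0.2 and the second's by -0.1 kcal/mol in the last step, apart from the standard state.

In electronic energy the two barriers lie within 1.0 kcal/mol of each other; in free energy (low modes after Grimme, 1 M) the first reaction's is the higher by 4.3 kcal/mol. Zero-point energy gives +3.0, the step to enthalpy -0.4, the step to free energy +1.3 and the last step -0.1 kcal/mol to the first reaction's barrier less the second's: in sum +3.8 kcal/mol, from +0.5 kcal/mol in electronic energy to +4.3 kcal/mol in free energy (low modes after Grimme, 1 M); a plus raises the first reaction's barrier against the second's. The largest of the four parts is that of zero-point energy; in 81 of every 100 pairs of this kind (a hydrogen at the changing bonds in one reaction alone; both from one molecule to more than one) chosen as this one is, computed alike, in which one step leads at all, the same step leads. Adding zero-point energy moves the second reaction's barrier by -5.7 and the first reaction's by -2.7 kcal/mol: the second reaction's step is the lower.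

N6-H6 breaks in the second reaction, and it sits on the nitrogen that carries the methyl group, one bond along the chain from N8.

Counted off the drawings, the first reaction has nine bonds to hydrogen at its start and the second twelve. Above 2,500 cm-1 the first reaction has nine modes in the reactant and nine at the saddle point, the second twelve and eleven; in both the first count equals the number of bonds to hydrogen atoms; N6-H6, the one bond to hydrogen that breaks in the second reaction, stands beside one such mode that is missing at its saddle point; the first reaction has no bond to hydrogen that breaks and keeps every such mode. The modes above 2,500 cm-1 move the first reaction's barrier by -0.6 and the second's by -5.3 kcal/mol: the second reaction's part is the lower; all other modes together move the first's by -2.1 and the second's by -0.4 kcal/mol. As in 82 of 100 pairs of this kind, the reaction with a hydrogen among the atoms whose bonds form or break has the lower zero-point step; this share is counted over all pairs of the kind, and asks only which zero-point step is the lower. The modes above 2,500 cm-1 are the stretches of the bonds to hydrogen; in the second reaction the hydrogen whose bond breaks has no such stretch at the saddle point, and that stretch's zero-point energy comes off the barrier; all other modes together close again 1.7 kcal/mol of the gap of 4.7 kcal/mol that the modes above 2,500 cm-1 put between the two zero-point steps.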